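Look at what is drawn: `c1(Cl)[c:4](c(cc(C(=O)N2CCc3ccccc32)c1)C#N)[O-:2].[CH2:9]([Br:3])C=C>>[CH2:9]([O:2][c:4]1c(C#N)cc(C(N2CCc3c2cccc3)=O)cc1Cl)C=C.[Br-:3]`. On the left, O2 carries the negative charge and sits on ring carbon C4. The two ring positions next to C4 bear a cyano group and a chlorine, and the amide group stands opposite C4. In the other reactant, C9 is a methylene carbon that holds Br3 and sits next to a vinyl group. Which bonds have to change? O2-C9 forms and C9-Br3 breaks.

In kind, the step is an SN2 attack on an alkyl halide by an aryloxide.

What should these groups do? The forecaster reasoned that the cyano group, the chlorine and the amide carbonyl draw charge from O2. That should leave O2 a weak donor and should raise the barrier. Against this, the vinyl group should help the saddle point by overlapping with the partly vacant orbital at C9. Now you ask about the geometry. The forecaster judged that a stabilised aryloxide would have to come close to C9 before bromide left. It also expected a stretched carbon-bromine bond at the saddle point.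

So how far apart are the reacting atoms? The optimised saddle point shows O2-C9 at 1.90 Å and C9-Br3 at 2.67 Å at the transition state. Set beside that picture, the reactant has C9-Br3 of length 1.97 Å at the reactant end, and the product has O2-C9 measuring 1.46 Å at the end of the path. The blind guess of 2.00 Å for O2-C9 at the transition state turned out 0.10 Å too long. Turning to the breaking bond, the guess of 2.40 Å for C9-Br3 was 0.27 Å too short.

And the bond orders? Wiberg bond orders and charges are those of GFN2-xTB. The transition state carries O2-C9 with a bond order of 0.40 at the saddle point and C9-Br3 with a bond order of 0.34. Beside them stands C4-O2 with a bond order of 1.32.

Which of the two reactants gives electrons? The substrate has given up charge at the transition state, and the allyl bromide has taken up charge at the saddle point.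

How large is the barrier, then?

Both energies and geometries were obtained with OrbMol v2, which is a neural network potential. Barriers start from the complex of both partners, as gas-phase free energy (298 K and 1 atm, Grimme's treatment of low modes), if nothing else is said. This step has a 20.1 kcal/mol barrier. The blind forecast of 15.0 kcal/mol for the barrier came out 5.1 kcal/mol too low. The barrier is that of a single starting conformer. The potential imitates ωB97M-V in def2-TZVPD.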